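`CS[C:5](=[S:1])[O:2][C:6]1([CH:9](F)F)CCCCC1`

The question is how high the barrier of this step stands and what that number depends on. C6, a carbon of the six-membered carbocycle, carries the difluoromethyl carbon C9 and the oxygen O2. O2 links C6 to the thiocarbonyl carbon C5, and C5 carries the sulfur S1 and the methylthio group. C9 carries H9. Drawn in full, the step is `CS[C:5](=[S:1])[O:2][C:6]1([CH:9](F)F)CCCCC1>>CS[C:5]([SH:1])=[O:2].F[C:9](F)=[C:6]1CCCCC1`. As drawn, from left to right, this step is a Chugaev elimination. H9-S1 forms, H9-C9 breaks and C6-O2 breaks. C9-C6 rises to a double bond, O2-C5 rises to a double bond, and C5-S1 drops to a single bond. The reacting atoms form a ring of six atoms at the transition state.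

The forecaster reasoned that the carbon-oxygen bond at tertiary C6 would be weak and easy to cleave. It reasoned that the two fluorines would make H9 more protic. The forecaster argued that those fluorines would also destabilise the product alkene, and it argued that the transition state would inherit part of that penalty. The forecaster concluded that this penalty would push the barrier up a little. The forecaster reasoned that exchanging a carbon-sulfur double bond and a carbon-oxygen single bond for a carbon-oxygen double bond and a sulfur-hydrogen bond would be favourable. It thought that making an alkene from a saturated fragment would cost energy, and it concluded that the two terms would roughly cancel.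

To put numbers on the step: unless something else is named, barriers are counted from the reactant at its lowest located minimum and given in electronic energy, in the gas phase, at ωB97M-V/def2-TZVP//B3LYP-D3(BJ)/def2-SVP. The calculation gives a 46.7 kcal/mol barrier at ωB97M-V/def2-TZVP//B3LYP-D3(BJ)/def2-SVP in the gas phase, in electronic energy, above the reactant at its lowest located minimum. The blind forecast of 36.0 kcal/mol for the barrier in electronic energy above the reactant at its lowest located minimum at ωB97M-V/def2-TZVP//B3LYP-D3(BJ)/def2-SVP in the gas phase was 10.7 kcal/mol too low.

The kind of energy comes next. Zero-point energy brings a 42.3 kcal/mol barrier at ωB97M-V/def2-TZVP//B3LYP-D3(BJ)/def2-SVP in the gas phase, in electronic energy with zero-point energy, above the reactant at its lowest located minimum. The enthalpy of activation is the enthalpy of the saddle point minus that of the reactant, vibrational energy included. Enthalpy stands at a 42.6 kcal/mol barrier at ωB97M-V/def2-TZVP//B3LYP-D3(BJ)/def2-SVP in the gas phase, in enthalpy, above the reactant at its lowest located minimum. Free energy comes out as a 41.1 kcal/mol barrier at ωB97M-V/def2-TZVP//B3LYP-D3(BJ)/def2-SVP in the gas phase, in free energy (harmonic, 1 atm), above the reactant at its lowest located minimum. Treating the low modes separately yields a 41.6 kcal/mol barrier at ωB97M-V/def2-TZVP//B3LYP-D3(BJ)/def2-SVP in the gas phase, in free energy (low modes after Grimme, 1 atm), above the reactant at its lowest located minimum. Changing the standard state leads to a 41.1 kcal/mol barrier at ωB97M-V/def2-TZVP//B3LYP-D3(BJ)/def2-SVP in the gas phase, in free energy (harmonic, 1 M), above the reactant at its lowest located minimum and a 41.6 kcal/mol barrier at ωB97M-V/def2-TZVP//B3LYP-D3(BJ)/def2-SVP in the gas phase, in free energy (low modes after Grimme, 1 M), above the reactant at its lowest located minimum.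

The starting point of the count is the other choice. The minimum at the reactant end of the path serves as a zero of its own, with a 46.7 kcal/mol barrier at ωB97M-V/def2-TZVP//B3LYP-D3(BJ)/def2-SVP in the gas phase, in electronic energy, above the minimum at the reactant end of the path.

Now to where the step leads. The path ends with a reaction energy of 8.1 kcal/mol at ωB97M-V/def2-TZVP//B3LYP-D3(BJ)/def2-SVP in the gas phase, in electronic energy, between the minima at the two ends of the path. The geometry method gives a reaction energy of 7.2 kcal/mol at B3LYP-D3(BJ)/def2-SVP in the gas phase, in electronic energy, between the minima at the two ends of the path. The products show a reaction energy of 12.3 kcal/mol at ωB97M-V/def2-TZVP//B3LYP-D3(BJ)/def2-SVP in the gas phase, in electronic energy, between the separate, relaxed molecules of the two sides. The blind forecast of -3.0 kcal/mol for the reaction energy in electronic energy between the separate, relaxed molecules of the two sides at ωB97M-V/def2-TZVP//B3LYP-D3(BJ)/def2-SVP in the gas phase was 15.3 kcal/mol too low.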